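Start at the reactant end of the path, before any bond has started to change. The reaction as drawn: `CC(=O)[C:9]#[N+:7][O-:6].OC[C:8]#[CH:3]>>CC(=O)[c:9]1[n:7][o:6][c:8](CO)[cH:3]1`. As drawn, from left to right, this step is a 1,3-dipolar cycloaddition of a nitrile oxide to an alkyne.

Left of the arrow, two separate molecules. The nitrile oxide is `CC(=O)C#[N+][O-]`, and with its labels it reads `CC(=O)[C:9]#[N+:7][O-:6]`. Its reacting atoms make a chain of three: C9 triple-bonded to N7, N7 singly bonded to O6. Formal charges as drawn: plus on N7, minus on O6. Worth writing down what sits on that chain. O6 and N7 carry no substituent. C9 carries no hydrogen; its other neighbour is the carbonyl carbon of an acetyl group, so the acetyl group sits directly on a reacting atom. Its methyl group and carbonyl oxygen carry no labels and look the same on both sides of the arrow.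

The alkyne is `C#CCO`, labelled `OC[C:8]#[CH:3]`. The reacting bond is the triple bond C3-C8. It is a terminal alkyne: C3 carries one hydrogen. C8 carries a hydroxymethyl group, with the methylene right next to C8 and the hydroxyl on that methylene. So the two ends of the triple bond differ as drawn, hydrogen at C3 and hydroxymethyl at C8.

Now the pairing, which I have to read off the labels with care: C9 meets C3, and O6 meets C8. Two bonds form, C9-C3 and O6-C8. No bond is marked as breaking; all the atoms stay connected. Three existing bonds change in order. C9-N7 is drawn triple on the left and as a ring bond on the right, and C3-C8 likewise. N7-O6 stays as a link in the ring.

Right of the arrow stands one molecule, `CC(=O)c1cc(CO)on1`, labelled `CC(=O)[c:9]1[n:7][o:6][c:8](CO)[cH:3]1`. It has a five-membered ring, reading round C9, N7, O6, C8, C3 and back to C9. The acetyl group stays on C9, the hydroxymethyl group stays on C8, and C3 keeps its hydrogen, so C3 stands between the two substituted ring carbons.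

Between the two ends lies the saddle point, where the reacting atoms form a ring of five atoms: C9, C3, C8, O6 and N7.

Energies are electronic, at B3LYP-D3(BJ)/def2-SVP in the gas phase, counted from the complex of the two partners; how far a bond has come means the share made of its change in Wiberg bond order between the path's two ends. This step's barrier is 10.3 kcal/mol and its reaction energy -76.2 kcal/mol. The saddle point in numbers: C9-C3 2.08 Å (bond order 0.29) and O6-C8 2.94 Å (bond order 0.11). On the mean the two forming bonds have come 17% of their way at the saddle point; the 118 steps of its class computed alike show a median of 18%, eight of ten between 16% and 20%: this step lies at the lower edge of that span, within a point of its end. Up to a reaction energy of -76.2 kcal/mol, their median, these steps make up the more downhill half, with saddle points at a median of 17%; the other half at 19%: in this class the bonds have come less far at the saddle points of the more downhill steps; this step is of the more downhill half. Taken class by class, 87 classes computed alike: the classes' saddle points lie at a median of 27% in the third with the most downhill median reaction energies (-107.9 kcal/mol to -31.5 kcal/mol), 39% in the middle third, 51% in the third at the uphill end (-9.5 kcal/mol to +39.7 kcal/mol); this step's class, at -76.2 kcal/mol, belongs to the first third; for related steps textbooks know this direction, the more downhill the earlier the saddle point, as the Hammond postulate. Eight of ten or more of the steps of this step's class keep within 2 points of its median; allow for as much on a next step of the class; less far the more downhill that next step is.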